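Which bonds have to be made and which broken in `C[CH:6]1C[C:8]1(C)[CH3:4].N[CH:9]=[O:2]>>C[CH:6](C[C:8](C)=[CH2:4])[CH:9](N)[OH:2]`? The drawing answers that much. C6-C9 forms and H4-O2 forms; C8-C6 breaks and C4-H4 breaks. C8-C4 rises to a double bond and C9-O2 drops to a single bond. So the three-membered ring opens, the methyl carbon C4 hands its hydrogen H4 to the oxygen O2, and C6 ends up bonded to C9.

Nothing in the drawing says what all this costs. What has to be known before a number means anything? The structures it rests on, to begin with: the saddle point, at which the reacting atoms form a ring of six atoms, and the minima on both sides were optimised at B3LYP-D3(BJ)/def2-SVP in the gas phase. Every other level here is a single point on those geometries. Two questions are open. How high is the barrier at the level of the geometries themselves? And how far does that number differ from level to level?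

A number also needs a zero: barriers are counted from the separated molecules; unless something else is named they are given in electronic energy, in the gas phase, at B3LYP-D3(BJ)/def2-SVP. The calculation arrives at a 61.4 kcal/mol barrier in electronic energy above the separated molecules at B3LYP-D3(BJ)/def2-SVP in the gas phase.

Is that figure tied to the dispersion term? With the term left out, the calculation returns a 69.0 kcal/mol barrier in electronic energy above the separated molecules at B3LYP/def2-SVP//B3LYP-D3(BJ)/def2-SVP in the gas phase. At B3LYP-D3(BJ)/def2-SVP, in electronic energy, the D3(BJ) dispersion term lowers the barrier, counted from the separated molecules, by 7.6 kcal/mol.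

One check remains: a level that differs in both functional and basis set. A single point on the same geometries comes to a 70.4 kcal/mol barrier in electronic energy above the separated molecules at M06-2X/def2-TZVP//B3LYP-D3(BJ)/def2-SVP in the gas phase. What is the shift against the level of the geometries? Going from B3LYP-D3(BJ)/def2-SVP to M06-2X/def2-TZVP//B3LYP-D3(BJ)/def2-SVP, in electronic energy in the gas phase, raises the barrier, counted from the separated molecules, by 9.0 kcal/mol.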